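`CO[C:4]([CH:7]=[CH2:1])=[CH2:2].C[N:5]=[O:8]`

Student: When somebody quotes a barrier for this cycloaddition, how far does the number depend on the level at which it was evaluated?

Tutor: Start with the bonds. C2-N5 forms and C1-O8 forms; these are the two new bonds, and nothing is broken outright. The diene `[CH2:1]=[CH:7][C:4](=[CH2:2])OC` carries a methoxy group on C4, and its two methylene ends are C1 and C2. The other molecule is `C[N:5]=[O:8]`, with a methyl group on N5. Written with labels, the step is `CO[C:4]([CH:7]=[CH2:1])=[CH2:2].C[N:5]=[O:8]>>CO[C:4]1=[CH:7][CH2:1][O:8][N:5](C)[CH2:2]1`. Within the diene, C2-C4 drops to a single bond and C7-C1 drops to a single bond, while C4-C7 rises to a double bond. N5-O8 drops to a single bond. The product `CO[C:4]1=[CH:7][CH2:1][O:8][N:5](C)[CH2:2]1` is a six-membered ring as drawn, with the methoxy group still on C4.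

At the saddle point the reacting atoms form a ring of six atoms, and its shape is endo. The saddle point and the minima on both sides were optimised once, at B3LYP-D3(BJ)/def2-SVP; every other level is a single point on those structures.

That leaves three questions. How high is the barrier at each level? What is the reaction energy at each? And by how much does each other level differ from the geometry's own?

A convention comes before any energy: the level is B3LYP-D3(BJ)/def2-SVP in the gas phase and the energies are given in electronic energy, unless something else is named; a barrier is counted from the separated molecules.

For the climb to the saddle point, the barrier in electronic energy above the separated molecules in the gas phase, always with the saddle point and the minima on both sides as optimised at B3LYP-D3(BJ)/def2-SVP, comes to 5.0 kcal/mol at B3LYP-D3(BJ)/def2-SVP, 4.5 kcal/mol at B3LYP-D3(BJ)/6-31G(d) and 10.5 kcal/mol at M06-2X/6-31G(d).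

Now the other side of the step. At the geometry's own level the ring closure has a reaction energy of -36.5 kcal/mol in electronic energy between the separate, relaxed molecules of the two sides at B3LYP-D3(BJ)/def2-SVP in the gas phase. A single point with the other basis set yields a reaction energy of -35.8 kcal/mol in electronic energy between the separate, relaxed molecules of the two sides at B3LYP-D3(BJ)/6-31G(d)//B3LYP-D3(BJ)/def2-SVP in the gas phase. The third level comes to a reaction energy of -41.8 kcal/mol in electronic energy between the separate, relaxed molecules of the two sides at M06-2X/6-31G(d)//B3LYP-D3(BJ)/def2-SVP in the gas phase.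

Then the shifts of the barrier, in the same order of levels. Set against B3LYP-D3(BJ)/def2-SVP, B3LYP-D3(BJ)/6-31G(d)//B3LYP-D3(BJ)/def2-SVP moves the barrier, counted from the separated molecules, by 0.5 kcal/mol, which counts as about the same, both in electronic energy in the gas phase. Set against B3LYP-D3(BJ)/def2-SVP, M06-2X/6-31G(d)//B3LYP-D3(BJ)/def2-SVP raises the barrier, counted from the separated molecules, by 5.5 kcal/mol, both in electronic energy in the gas phase.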